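`C[N:9]=[C:8]=Nc1ccc(Cl)cc1.C[C:5](=[O:2])[OH:6]>>C[NH:9]/[C:8](=N/c1ccc(Cl)cc1)[O:2][C:5](C)=[O:6]`

`C[N:9]=[C:8]=Nc1ncco1.C[C:5](=[O:2])[OH:6]>>C[NH:9]/[C:8](=N/c1ncco1)[O:2][C:5](C)=[O:6]`

Read from left to right, both reactions drawn here are of one class: each is an addition of a carboxylic acid to a carbodiimide over a ring of six, giving the O-acylisourea.

Acetic acid is the same in both reactions, and so is the methyl group on one nitrogen of the carbodiimide. That nitrogen is N9, the central carbon of the carbodiimide is C8, and a double bond joins the two. In the acid, C5 is the carbonyl carbon, O2 is its carbonyl oxygen, and O6 is the hydroxyl oxygen that carries H6. The bond changes are also the same in the 4-chlorophenyl member and the oxazol-2-yl member: C8-O2 forms, N9-H6 forms and O6-H6 breaks. As drawn, N9-C8 drops to a single bond, O2-C5 drops to a single bond and C5-O6 rises to a double bond, so the two oxygens of the acid swap roles.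

The one change is on the other nitrogen of the carbodiimide, which has no label. In the 4-chlorophenyl member that nitrogen carries a benzene ring with chlorine opposite the point of attachment. In the oxazol-2-yl member it carries a five-membered ring, joined through the carbon between the ring nitrogen and the ring oxygen. This nitrogen is bonded to C8, and as drawn it neither gains nor loses a bond, so it stands between the changed group and C8. In each product that nitrogen keeps its double bond to C8. C8 also holds N9, which now carries the methyl group and the former H6, and O2, which carries the acetyl group made up of C5 and O6.

The kind of energy and the medium stay the same throughout: electronic energy, in the gas phase; the zero of both barriers is the separated molecules; both levels use one set of geometries, optimised at B3LYP-D3(BJ)/def2-SVP; two barriers that lie 1.0 kcal/mol or less apart count as too close to call.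

The barriers at M06-2X/def2-TZVP are 10.3 kcal/mol for the 4-chlorophenyl member and 12.6 kcal/mol for the oxazol-2-yl member: the two lie 2.3 kcal/mol apart, and the 4-chlorophenyl member has the lower barrier.

At ωB97M-V/def2-TZVP the barrier is 8.9 kcal/mol for the 4-chlorophenyl member and 11.1 kcal/mol for the oxazol-2-yl member: the two lie 2.2 kcal/mol apart, and the 4-chlorophenyl member has the lower barrier.

From M06-2X/def2-TZVP to ωB97M-V/def2-TZVP the 4-chlorophenyl member's barrier moves by -1.4 kcal/mol and the oxazol-2-yl member's by -1.5 kcal/mol; the gap between the two, counted as the oxazol-2-yl member's barrier less the 4-chlorophenyl member's, changes from +2.3 kcal/mol to +2.2 kcal/mol, by 0.1 kcal/mol.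

Among 42 counted pairs that 43 reactions of the class form, the sizes of the moves have these medians: 1.5 kcal/mol for a barrier, 0.2 kcal/mol for a gap; for eight of ten gaps the move is 0.3 kcal/mol or less; of the 23 pairs with a called gap at M06-2X/def2-TZVP the order is the same at ωB97M-V/def2-TZVP for 23, the other way round for none and too close to call for none; this pair is one of those counted.

With a further pair of the class in view, the gap at ωB97M-V/def2-TZVP is usually found within 0.3 kcal/mol of the gap at M06-2X/def2-TZVP; against a gap's 0.2 kcal/mol, a barrier's own median move is 1.5 kcal/mol: twice as much or more; these numbers are on the change of level alone, not on how true either level is.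

Here the gap moves by 0.1 kcal/mol, which is within the allowance of 0.3 kcal/mol; the 4-chlorophenyl member has the lower barrier at M06-2X/def2-TZVP and at ωB97M-V/def2-TZVP alike: the order holds.

How often such an estimate holds was counted on some computed cases of the class; for further cases it may hold less often.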